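In `C[CH:2]=[N+:4]=[N-:6].CN(C)C(=O)[CH:1]=[C:9](C)C>>CN(C)C(=O)[C@H:1]1[C@@H:2](C)[N:4]=[N:6][C:9]1(C)C`, two new bonds have to be made: C2-C1 and N6-C9. None of the drawn bonds is lost entirely: C2-N4 drops to a single bond, and C1-C9 drops to a single bond. The step drawn here, read from left to right, is a 1,3-dipolar cycloaddition of a diazo compound to an alkene. In the diazo compound, C2 carries a methyl group and a hydrogen and is joined to N4, which bears the positive formal charge; N6, at the end of the chain, bears the negative one. In the alkene, C1 carries a hydrogen and the dimethylamide group, and C9 carries two methyl groups. The product ring runs C1, C2, N4, N6, C9 and back to C1, and its formal charges are gone. At the saddle point the reacting atoms form a ring of five atoms, and the carbonyl group on C1 is s-cis, with its oxygen on the same side of its bond to C1 as the double bond C1-C9. That saddle point and the minima on both sides were optimised at B3LYP-D3(BJ)/def2-SVP; every other level in this account is a single point on those geometries. What does each of those levels do to the barrier of this step? How high is the barrier at each level, and what reaction energy goes with it?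

Energies are given in electronic energy at B3LYP-D3(BJ)/def2-SVP in the gas phase and a barrier is counted from the separated molecules, unless something else is named. Three single-point levels are taken in turn. Going from B3LYP-D3(BJ)/def2-SVP to B3LYP/6-31G(d)//B3LYP-D3(BJ)/def2-SVP, in electronic energy in the gas phase, raises the barrier, counted from the separated molecules, by 9.8 kcal/mol. For the second of them, going from B3LYP-D3(BJ)/def2-SVP to M06-2X/6-311+G(d,p)//B3LYP-D3(BJ)/def2-SVP, in electronic energy in the gas phase, raises the barrier, counted from the separated molecules, by 2.8 kcal/mol. For the third, going from B3LYP-D3(BJ)/def2-SVP to ωB97X-D/def2-SVP//B3LYP-D3(BJ)/def2-SVP, in electronic energy in the gas phase, raises the barrier, counted from the separated molecules, by 3.3 kcal/mol.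

Now the barriers themselves, in that order of levels, with the geometry's own level at the head. On the geometries optimised at B3LYP-D3(BJ)/def2-SVP, the saddle point's and those of the minima on both sides, the barrier in electronic energy above the separated molecules in the gas phase comes to 8.8 kcal/mol at B3LYP-D3(BJ)/def2-SVP, 18.6 kcal/mol at B3LYP/6-31G(d), 11.6 kcal/mol at M06-2X/6-311+G(d,p) and 12.1 kcal/mol at ωB97X-D/def2-SVP.

The other end of the path is the product, with its ring closed and both new bonds in place. For this end, the geometry's own level gives a -32.1 kcal/mol reaction energy at B3LYP-D3(BJ)/def2-SVP in the gas phase, in electronic energy, between the separate, relaxed molecules of the two sides. The first single-point level gives a -24.8 kcal/mol reaction energy at B3LYP/6-31G(d)//B3LYP-D3(BJ)/def2-SVP in the gas phase, in electronic energy, between the separate, relaxed molecules of the two sides. Next comes a -38.6 kcal/mol reaction energy at M06-2X/6-311+G(d,p)//B3LYP-D3(BJ)/def2-SVP in the gas phase, in electronic energy, between the separate, relaxed molecules of the two sides. The third single-point level gives a -39.9 kcal/mol reaction energy at ωB97X-D/def2-SVP//B3LYP-D3(BJ)/def2-SVP in the gas phase, in electronic energy, between the separate, relaxed molecules of the two sides.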